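`C[C:7](C)([CH:1]=O)[CH2:4]O`

The ring in which the bonds change holds four atoms at the saddle point, C1, C7, C4 and H4, in this step: `C[C:7](C)([CH:1]=O)[CH2:4]O>>C[C:7](C)=[CH:4]O.O=[CH2:1]`. The bonds that change in this step: a carbon-hydrogen bond forms, a carbon-carbon bond breaks, a carbon-hydrogen bond breaks and a carbon-carbon single bond becomes a double bond; the members of its class, steps that start from one molecule, drawn from two public data sets and recomputed here, share this pattern. The class takes in which changing bonds share an atom and leaves out all else in a structure; in size the members go up to 10 non-hydrogen atoms. The starting molecule, `C[C:7](C)([CH:1]=O)[CH2:4]O`, is an open-chain hydroxy aldehyde. C7 is a carbon with four carbon neighbours: two methyl groups, the aldehyde carbon C1 and the carbon C4. C1 carries the aldehyde oxygen and one hydrogen of its own. C4 carries the hydroxyl group, H4 and one further hydrogen. H4 is the hydrogen that changes partner: the C4-H4 bond breaks and the C1-H4 bond forms. In the same step the C7-C1 single bond breaks and C7-C4 rises to a double bond. Two molecules come out of the one. Formaldehyde, `[CH2:1]=O`, has C1 bearing two hydrogens, the former H4 among them, beside its oxygen. The enol `C[C:7](C)=[CH:4]O` has the new C7-C4 double bond, with two methyl groups on C7 and a hydroxyl group and one hydrogen on C4. In this class one molecule passes through the saddle point; level, geometries and harmonic frequencies: B3LYP-D3(BJ)/def2-SVP, gas phase; both barriers count from the minimum at the reactant end of the path. No vibration is ever at rest; what all of them keep at absolute zero is the zero-point energy, and its change enters the barrier. -3.0 kcal/mol: that is the correction of this step, whose barrier is 65.2 kcal/mol in electronic energy and 62.2 kcal/mol with zero-point energy. Over 270 counted steps of the class: a median correction of -3.7 kcal/mol, -5.7 kcal/mol to -2.9 kcal/mol for four in five; this step's correction lies inside that range. A margin of 2.0 kcal/mol around the electronic barrier less 3.7 kcal/mol took in at least four in five of these steps: keep it for a further step. What the median correction gives here, 61.5 kcal/mol, misses the computed 62.2 kcal/mol by 0.7 kcal/mol: inside the margin.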